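Notes to self on the azide step. The ring of atoms where the bonds change comes straight from the drawing: `COc1cccc([N:7]=[N+:1]=[N-:8])c1.N#C/[CH:4]=[CH:5]/C#N>>COc1cccc([N:7]2[N:1]=[N:8][C@@H:5](C#N)[C@@H:4]2C#N)c1`. Five atoms make it up: N7, N1 and N8 of the azide, then C4 and C5 of the alkene. As drawn, from left to right, this step is a 1,3-dipolar cycloaddition of an azide to an alkene. N7 carries the aryl ring with its methoxy group, and C4 and C5 each carry a cyano group. The two new bonds are N7-C4 and N8-C5, and they close the ring. C4-C5 drops to a single bond. N7-N1 drops to a single bond.

One saddle point connects these two ends, but what goes down in my notes as its barrier? Which kind of energy do I quote, and at which level? How far apart do the candidates lie?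

Fix the convention before any number: unless something else is named, barriers are counted from the separated molecules and given in electronic energy, in the gas phase, at ωB97M-V/def2-TZVP//B3LYP-D3(BJ)/def2-SVP. The calculation gives a 17.3 kcal/mol barrier at ωB97M-V/def2-TZVP//B3LYP-D3(BJ)/def2-SVP in the gas phase, in electronic energy, above the separated molecules.

Now move along the kinds of energy, with bare electronic energy as the starting line. Zero-point energy comes in next, and the step has an 18.3 kcal/mol barrier at ωB97M-V/def2-TZVP//B3LYP-D3(BJ)/def2-SVP in the gas phase, in electronic energy with zero-point energy, above the separated molecules. Going from electronic energy to electronic energy with zero-point energy at B3LYP-D3(BJ)/def2-SVP in the gas phase moves the barrier, counted from the separated molecules, by 1.0 kcal/mol: the two values count as about the same. Enthalpy is the next kind, with a 17.8 kcal/mol barrier at ωB97M-V/def2-TZVP//B3LYP-D3(BJ)/def2-SVP in the gas phase, in enthalpy, above the separated molecules. Going from electronic energy to enthalpy at B3LYP-D3(BJ)/def2-SVP in the gas phase moves the barrier, counted from the separated molecules, by 0.5 kcal/mol: the two values count as about the same. Free energy comes after that, and the harmonic treatment gives a 30.5 kcal/mol barrier at ωB97M-V/def2-TZVP//B3LYP-D3(BJ)/def2-SVP in the gas phase, in free energy (harmonic, 1 atm), above the separated molecules. Going from electronic energy to free energy (harmonic, 1 atm) at B3LYP-D3(BJ)/def2-SVP in the gas phase raises the barrier, counted from the separated molecules, by 13.2 kcal/mol.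

The next treatment reworks the vibrations: each vibration's entropy lies between that of a harmonic oscillator and that of a free rotor, and the softer the vibration, the closer to the rotor, while every other vibrational term stays harmonic. Under that treatment the saddle point has a 31.7 kcal/mol barrier at ωB97M-V/def2-TZVP//B3LYP-D3(BJ)/def2-SVP in the gas phase, in free energy (low modes after Grimme, 1 atm), above the separated molecules. Going from electronic energy to free energy (low modes after Grimme, 1 atm) at B3LYP-D3(BJ)/def2-SVP in the gas phase raises the barrier, counted from the separated molecules, by 14.4 kcal/mol.

The standard state is the remaining switch. For the harmonic treatment the step then has a 28.6 kcal/mol barrier at ωB97M-V/def2-TZVP//B3LYP-D3(BJ)/def2-SVP in the gas phase, in free energy (harmonic, 1 M), above the separated molecules. For the low modes after Grimme it has a 29.8 kcal/mol barrier at ωB97M-V/def2-TZVP//B3LYP-D3(BJ)/def2-SVP in the gas phase, in free energy (low modes after Grimme, 1 M), above the separated molecules.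

Now hold the geometries still and swap the level. The barrier in electronic energy above the separated molecules in the gas phase, always with the saddle point and the minima on both sides as optimised at B3LYP-D3(BJ)/def2-SVP, comes to 12.8 kcal/mol at B3LYP-D3(BJ)/def2-SVP, 16.5 kcal/mol at B3LYP-D3(BJ)/def2-TZVP, 16.7 kcal/mol at M06-2X/6-311+G(d,p), 19.8 kcal/mol at ωB97X-D/def2-TZVP and 17.3 kcal/mol at ωB97M-V/def2-TZVP. Each level also gets its own shift in these notes, beginning with the basis set alone: with B3LYP-D3(BJ)/def2-SVP as the reference, B3LYP-D3(BJ)/def2-TZVP//B3LYP-D3(BJ)/def2-SVP gives a barrier, counted from the separated molecules, that is 3.7 kcal/mol higher, in electronic energy in the gas phase. Next comes a different functional and basis set: with B3LYP-D3(BJ)/def2-SVP as the reference, M06-2X/6-311+G(d,p)//B3LYP-D3(BJ)/def2-SVP gives a barrier, counted from the separated molecules, that is 3.9 kcal/mol higher, in electronic energy in the gas phase. Then another one: with B3LYP-D3(BJ)/def2-SVP as the reference, ωB97X-D/def2-TZVP//B3LYP-D3(BJ)/def2-SVP gives a barrier, counted from the separated molecules, that is 7.0 kcal/mol higher, in electronic energy in the gas phase.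

Where does the step lead? The path has a -5.8 kcal/mol reaction energy at B3LYP-D3(BJ)/def2-SVP in the gas phase, in electronic energy, between the minima at the two ends of the path. It also has a -12.6 kcal/mol reaction energy at ωB97M-V/def2-TZVP//B3LYP-D3(BJ)/def2-SVP in the gas phase, in electronic energy, between the minima at the two ends of the path.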